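`O=C[C:7]1=[CH:8][C:2](=O)[C@H:1]1F>>O=C/[C:7]([CH:8]=[C:2]=O)=[CH:1]/F`

`O=[C:2]1[CH:8]=[C:7](c2ccncc2)[C@@H:1]1F>>O=[C:2]=[CH:8]/[C:7](c1ccncc1)=[CH:1]\F`

The pair shown is made of two reactions of a single class: from left to right as drawn, an electrocyclic ring opening of a cyclobutenone to a vinylketene each time.

The single change between the two structures is the group on C7: a formyl group in the formyl member, a 4-pyridyl group in the 4-pyridyl member. On the left-hand side of each reaction stands a cyclobutenone, a four-membered carbon ring with a ketone, one ring double bond and a fluorine on the ring. In that ring, C2 carries the ketone oxygen, C1 carries the fluorine, and C7 and C8 are the two alkene carbons. On the right-hand side stands an open chain, a vinylketene: C2 is the ketene carbon, and C1 is a fluorinated alkene end. The bond changes are the same for both members. C2-C1 breaks, and the ring is gone. C2-C8 rises to a double bond. C7-C1 rises to a double bond. C8-C7 drops to a single bond. On both sides the changed group sits directly on C7, an atom whose bonds to C1 and C8 both change, and C7 is next to C1, one end of the broken bond.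

The reaction energies compared come from the single level B3LYP-D3(BJ)/def2-SVP, for the gas phase; reactants and products keep the structures optimised at B3LYP-D3(BJ)/def2-SVP, where their harmonic frequencies are computed as well; a reaction energy is, for both members, the difference between the reactant and the product, each at its lowest located minimum, left-hand side subtracted from right-hand side; a difference of 1.0 kcal/mol or less is too close to call; above that, the lower reaction energy is the more negative or less positive one; free energy is meant at 298.15 K, with each molecule as an ideal gas at 1 atm.

The formyl member has a reaction energy of -17.1 kcal/mol in electronic energy, the 4-pyridyl member one of -3.7 kcal/mol; the two differ by 13.4 kcal/mol, with the formyl member the lower.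

The reaction energies in free energy are -17.8 kcal/mol (the formyl member) and -5.2 kcal/mol (the 4-pyridyl member): a difference of 12.6 kcal/mol, and the formyl member lies lower.

The difference, the 4-pyridyl member's reaction energy less the formyl member's, is itself a reaction energy: that of a formal exchange, the 4-pyridyl member's reaction run forwards and the formyl member's run backwards.

The formyl member's reaction energy shifts by -0.7 kcal/mol between electronic energy and free energy; the 4-pyridyl member's shifts by -1.5 kcal/mol: the difference goes from +13.4 kcal/mol to +12.6 kcal/mol, a change of 0.8 kcal/mol.

The count for this class covers 275 pairs built from 256 reactions: a reaction energy shifts by 2.0 kcal/mol in the median, a difference by 0.5 kcal/mol (sizes only); eight in ten differences change by 1.0 kcal/mol at most; 198 pairs can be ranked in electronic energy, and in free energy the ranking is unchanged in 188, reversed in none and lost, as too close, in 10; this pair was itself counted.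

If the pair is a new one of this class, estimate the difference in free energy by the one in electronic energy; eight times out of ten the two lie within 1.0 kcal/mol; of the 198 ranked pairs the ranking survives in 188; single reaction energies are shifted at least twice as much, 2.0 kcal/mol against 0.5 kcal/mol in the median; the 1.0 kcal/mol reflects how the differences scatter, not how accurate the harmonic treatment is.

Carried over unchanged, this pair's difference would be off by 0.8 kcal/mol, within the 1.0 kcal/mol allowed; in electronic energy as in free energy, the lower reaction energy belongs to the formyl member.

How often such an estimate holds was counted on some computed cases of the class; for further cases it may hold less often.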